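`COC(OC)c1cn[c:4]([N:7]=[N+:8]=[N-:6])[n:3]c1>>COC(OC)c1cn[c:4]2[n:7][n:8][n:6][n:3]2c1`

`c1ccc(-c2cn[c:4]([N:7]=[N+:8]=[N-:6])[n:3]c2)cc1>>c1ccc(-c2cn[c:4]3[n:7][n:8][n:6][n:3]3c2)cc1`

Taken from left to right as drawn, each of the two reactions is an azide-tetrazole ring closure.

One swap separates the two structures: the dimethoxymethyl member carries a dimethoxymethyl group where the phenyl member carries a phenyl group. Note to self: the bond changes are the same in both members, so tell them once. Left-hand side of each: a six-membered ring with two nitrogens and an azide chain on the carbon between them. With labels, that carbon is C4, the ring nitrogen N3 is bonded to it, and the chain runs N7, N8, N6 outward from C4, with N6 as its free end. Right-hand side of each: a five-membered ring fused to the six-membered ring. The new bond is N3-N6, and it closes that ring, whose atoms are C4, N7, N8, N6 and N3. No bond is drawn as broken. C4-N7 gains double-bond character. The formal charges of the left-hand side, positive on N8 and negative on N6, are gone on the right-hand side. Now the group: on both sides it hangs from the ring carbon three bonds from C4 either way round the ring. One ring carbon lies between that position and N3. The group stands further off from the atoms whose bonds change: on none of them, next to none of them.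

A difference of 1.0 kcal/mol or less is too close to call; above that, the lower reaction energy is the more negative or less positive one; the four reaction energies are electronic energies, computed for the gas phase; the same structures, those optimised at B3LYP-D3(BJ)/def2-SVP, are used at both levels; for both members the reaction energy is taken between the reactant and the product, each at its lowest located minimum, right-hand side less left-hand side.

Taken at B3LYP/def2-SVP, the reaction energy is 5.7 kcal/mol in the dimethoxymethyl member's case and 6.9 kcal/mol in the phenyl member's; the two differ by 1.2 kcal/mol, with the dimethoxymethyl member the lower.

The dimethoxymethyl member's reaction energy at B3LYP-D3(BJ)/def2-SVP amounts to 4.9 kcal/mol, the phenyl member's to 6.1 kcal/mol: the dimethoxymethyl member is lower in reaction energy by 1.2 kcal/mol.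

Subtracting the dimethoxymethyl member's reaction energy from the phenyl member's gives the energy of a formal exchange: the phenyl member's reaction forwards, the dimethoxymethyl member's backwards.

Putting B3LYP-D3(BJ)/def2-SVP in place of B3LYP/def2-SVP shifts the dimethoxymethyl member's reaction energy by -0.8 kcal/mol and the phenyl member's by -0.8 kcal/mol; the difference is +1.2 kcal/mol both times: unchanged to the tenth.

For this class the count runs over 447 pairs, which draw on 391 reactions: the median shift of a reaction energy is 0.7 kcal/mol in size, the median change of a difference 0.1 kcal/mol; eight in ten differences change by 0.1 kcal/mol or less; a lower member is named at B3LYP/def2-SVP in 166 pairs; at B3LYP-D3(BJ)/def2-SVP that member stays lower in 159, gives way in none, and the call is too close in 7; this pair was itself counted for the class.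

On a further pair from this class, take the difference at B3LYP-D3(BJ)/def2-SVP to be its value at B3LYP/def2-SVP: within 0.1 kcal/mol of that value eight times out of ten; of the 166 ranked pairs the ranking survives in 159; a difference changes by 0.1 kcal/mol in the median, a reaction energy on its own shifts by 0.7 kcal/mol: at least twice as much; the counts compare one setting with the other and give no verdict on either level.

The rule holds exactly here: the difference is the same to the tenth at both settings; at B3LYP/def2-SVP as at B3LYP-D3(BJ)/def2-SVP, the lower reaction energy belongs to the dimethoxymethyl member.

How often such an estimate holds was counted on some computed cases of the class; for further cases it may hold less often.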